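How high is the barrier in the step on our board? We turn to the drawing and read it from the metal outward: `[CoH:3]<-1(<-[CH:5](=[CH2:4]1)[C@@H]1[C@H](NC(=O)O1)c1ccc(cc1)OC)(<-[C-:2]#[O+])(<-[P:1](c1ccccc1)(c1ccccc1)c1ccccc1)<-[C-]#[O+]>>[Co:3](<-[C-:2]#[O+])(<-[P:1](c1ccccc1)(c1ccccc1)c1ccccc1)(<-[C-]#[O+])[C@H:5]([CH3:4])[C@H]1OC(N[C@@H]1c1ccc(cc1)OC)=O`

The step is a hydride shift from cobalt to the end carbon of a bound alkene.

At the start Co3 bears triphenylphosphine and two carbon monoxide ligands. H3 sits on Co3 as well, and C4 and C5 hold Co3 side-on. C5 carries an oxazolidinone ring, and that ring bears a methoxyphenyl group. In the end drawing C4 is a methyl group on C5, C5 is bonded to Co3, and C5 is a stereocentre.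

The drawing leaves us several questions. How does the alkene lie against the cobalt-bound hydrogen? Where does the phosphine stand on Co3 during the shift? How far has H3 travelled at the top of the barrier? Does the metal let go of C4 at the same moment? Does the step end above or below its start?

The energies and geometries come from the neural network potential OrbMol v2; OrbMol v2 approximates ωB97M-V/def2-TZVPD, and a small network taught at this level on like steps corrected geometries and energies alike.

We begin with the arrangement around the metal. At the start the alkene lies across the line from Co3 to H3, and at the transition state it is still partly turned. On Co3, P1 starts beside H3, and at the end it still stands beside H3.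

C4-H3 forms, and Co3-H3 and Co3-C4 pass into an agostic contact. We take the lengths one at a time, starting from the hydrogen. At the top of the barrier C4-H3 is 1.65 Å, in the final form 1.16 Å. Co3-H3 comes to 1.48 Å at the top of the barrier, against 1.46 Å in the starting form and 1.75 Å in the final form. Co3-C4 is 2.04 Å in the starting form, 2.08 Å at the top of the barrier and 2.21 Å in the final form.

We follow the alkene carbons next. C5-C4 is 1.40 Å in the starting form, 1.41 Å at the top of the barrier and 1.50 Å in the final form. Co3-C5 is 2.04 Å at the top of the barrier and 1.95 Å in the final form.

For the shape of the moving group we take the angles. The angle Co3-H3-C4 measures 83° at the top of the barrier, and the angle C5-Co3-H3 is 85° at the top of the barrier.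

C2 is the carbon of a carbonyl ligand on Co3, and we give it a look too. At the top of the barrier Co3-C2 is 1.78 Å; it is 1.81 Å in the starting form and 1.77 Å in the final form. At the end H3 and C4 are held by Co3 in an agostic contact that is not drawn.

Now we go to the energies.

Barriers are counted from the starting minimum, in gas-phase electronic energy.

The step climbs to a saddle point 8.7 kcal/mol above the start.

The barrier rests on a single initial conformer.

The step ends 2.9 kcal/mol below its start, and that leaves a barrier that comes to 11.6 kcal/mol for the way back.

We write the last items along the edge of the board. The complex was treated as a singlet throughout. One arrangement of the ligands was computed.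

Only this step of the cycle was computed.

No other reactive group of the molecule was tested. Electronic energies hold no zero-point energy, while a hydrogen moves in this step. The calculation did not choose which carbon ends on cobalt; the drawing set it.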